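The bonds that have to be made and broken can be read from the labelled reaction `N#Cc1cccc([CH2:8][OH:1])c1.C[C:5](C(F)(F)F)=[O:6]>>N#Cc1cccc([CH:8]=[O:1])c1.C[C@H:5](C(F)(F)F)[OH:6]`. The step drawn here, read from left to right, is an uncatalysed transfer of two hydrogens from an alcohol to a carbonyl group. Two bonds form, H8-C5 and H1-O6, and two break, H8-C8 and O1-H1. The hydrogen H8 starts on carbon C8 and ends on carbon C5, while the hydrogen H1 starts on oxygen O1 and ends on oxygen O6. Between the same atoms, C8-O1 rises to a double bond and C5-O6 drops to a single bond.

The alcohol `N#Cc1cccc([CH2:8][OH:1])c1` is a benzyl alcohol. Its benzene ring carries a cyano group meta to the carbon that bears the hydroxyl group. The reacting carbon C8 has four neighbours on the left of the arrow: the ring carbon, O1, H8 and one further hydrogen, which carries no label and stays on C8 throughout. The oxygen O1 bears H1 and is joined to C8. The cyano group sits on the ring, away from C8, and its bonds stand outside the list of bonds that change.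

The ketone `C[C:5](=[O:6])C(F)(F)F` has three neighbours at its reacting carbon C5: a methyl group, a trifluoromethyl group and the carbonyl oxygen O6. The three fluorines all sit on the carbon next to C5, and the methyl group sits on the other side of it.

On the right of the arrow stand two new molecules. The aldehyde `N#Cc1cccc([CH:8]=[O:1])c1` keeps the ring and the cyano group, and its carbon C8 now has three neighbours: the ring carbon, O1 and the unnamed hydrogen. The alcohol `C[C@@H:5]([OH:6])C(F)(F)F` has four different groups on C5: the methyl group, the trifluoromethyl group, H8 and the hydroxyl group made of O6 and the former H1. It is drawn with a defined configuration at that carbon. All four species are neutral as drawn, each without a formal charge. Thus the alcohol carbon of one molecule becomes a carbonyl carbon, and the carbonyl carbon of the other becomes an alcohol carbon.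

How far a bond has come means the share that it has made of its change in Wiberg bond order between the path's two ends; energies are electronic, at B3LYP-D3(BJ)/def2-SVP, in the gas phase, counted from the complex of the two partners. The barrier comes to 27.7 kcal/mol, the reaction energy to -6.6 kcal/mol. At the saddle point H8-C5 measures 1.34 Å (bond order 0.45), H1-O6 measures 1.25 Å (bond order 0.38), H8-C8 measures 1.35 Å (bond order 0.46) and O1-H1 measures 1.14 Å (bond order 0.49). On the mean the four forming and breaking bonds have come 47% of their way at the saddle point; the 40 steps of its class computed alike show a median of 51%, eight of ten between 47% and 54%: this step lies at the lower edge of that span, within a point of its end. Up to a reaction energy of +5.8 kcal/mol, their median, these steps make up the less uphill half, with saddle points at a median of 50%; the other half at 53%: in this class the bonds have come less far at the saddle points of the less uphill steps; this step is of the less uphill half. Beside two other classes computed alike, from the most downhill on, each with its median reaction energy and the median of how far the bonds have come at its saddle points: 258 steps of the kind a 1,3-dipolar cycloaddition of an azomethine ylide to an alkene: -43.0 kcal/mol, 27%; 162 steps of the kind a [3,3]-sigmatropic rearrangement of an allylic cyanate or thiocyanate to an isocyanate or isothiocyanate: -29.8 kcal/mol, 38%; this step's own class, 40 steps: +5.8 kcal/mol, 51%. Eight of ten or more of the steps of this step's class keep within 4 points of its median; allow for as much on a next step of the class; less far the less uphill that next step is.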